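`O=[c:6]1[o:1][c:8](-c2ccc(-c3cccc(F)c3)s2)[n:7][s:2]1`

The bonds that have to break are C8-O1 and S2-C6, in the reaction `O=[c:6]1[o:1][c:8](-c2ccc(-c3cccc(F)c3)s2)[n:7][s:2]1>>O=[C:6]=[O:1].Fc1cccc(-c2ccc([C:8]#[N+:7][S-:2])s2)c1`. As drawn, from left to right, this step is a loss of carbon dioxide from a 1,3,4-oxathiazol-2-one to a nitrile sulfide. The reactant `O=[c:6]1[o:1][c:8](-c2ccc(-c3cccc(F)c3)s2)[n:7][s:2]1` is one molecule built on a five-membered ring of two carbons, one oxygen, one nitrogen and one sulfur. Around this ring the atoms run O1, C8, N7, S2, C6, and C6 closes back onto O1. C6 is a carbonyl carbon: it stands between O1 and S2 and bears an exocyclic oxygen that has no label. C8 stands between O1 and N7 and carries a thiophene ring, attached through a carbon next to the thiophene sulfur. The other carbon next to that sulfur bears a phenyl ring, with one fluorine meta to the link between the two rings. The product side has two separate molecules. One is carbon dioxide, `O=[C:6]=[O:1]`, in which C6 holds O1 and the unlabelled oxygen, each by a double bond. The other is the nitrile sulfide `Fc1cccc(-c2ccc([C:8]#[N+:7][S-:2])s2)c1`, an open chain in which C8 is triply bonded to N7 and S2 is terminal, with N7 as its one neighbour. N7 carries a formal positive charge and S2 a formal negative charge, whereas the reactant is drawn with no formal charges. With C8-O1 gone, C8 has two neighbours, N7 and the thiophene carbon. No pair of atoms that is unbonded in the reactant is bonded on the product side. Each reaction energy is taken between the separate, relaxed molecules of the two sides; the energies are electronic, in the gas phase; one set of geometries, optimised at B3LYP-D3(BJ)/def2-SVP, serves both levels. This step's reaction energy reads 13.3 kcal/mol at B3LYP-D3(BJ)/def2-SVP and 11.0 kcal/mol at B3LYP-D3(BJ)/def2-TZVP, a shift of -2.3 kcal/mol. For this class (261 counted steps), the median shift is -2.9 kcal/mol and eight of ten fall between -3.2 kcal/mol and -2.2 kcal/mol; among those counted, this step lies inside that span. With a further step of this class in hand, its reaction energy at B3LYP-D3(BJ)/def2-SVP less 2.9 kcal/mol stands for the one at B3LYP-D3(BJ)/def2-TZVP, allowing 0.7 kcal/mol, as far as that span reaches from the median; such a margin covers the move from one level to the other and says nothing of the error left at the second. For this step the rule yields 13.3 kcal/mol less 2.9 kcal/mol, that is 10.4 kcal/mol; the calculation at B3LYP-D3(BJ)/def2-TZVP has 11.0 kcal/mol; the difference, 0.6 kcal/mol, is inside the margin. With the geometries unchanged, a better level, ωB97M-V/def2-TZVP, gives this step a reaction energy of +22.3 kcal/mol.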